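Take the step as drawn, `Fc1ccc([N:5]=[N+:7]=[N-:6])cc1.CC[C:3]#[CH:2]>>CC[c:3]1[n:5](-c2ccc(F)cc2)[n:7][n:6][cH:2]1`, and look at what sits on the reacting atoms. N5 carries the fluorophenyl ring, with the fluorine opposite it on that ring. C3 carries the ethyl group, and C2 carries only its hydrogen. The step drawn here, read from left to right, is a 1,3-dipolar cycloaddition of an azide to an alkyne. Which bonds must form? Two of them, N5-C3 and N6-C2, and at the transition state the reacting atoms make a ring of five atoms. Trace the labels and you see that the ethyl group and the aryl ring end up on neighbouring atoms of the product ring.

What would a forecaster say from the structures alone? The forecaster reasoned that both partners must give up their linear shape. It thought that the frontier orbitals of these two partners would match only weakly. The forecaster expected the ethyl group beside the aryl-bearing nitrogen to add a little to the barrier. The forecaster expected a strong release of energy from two new sigma bonds and the new ring. It reasoned that the neighbouring aryl and ethyl groups would be pushed partly out of conjugation and would trim that release, though it was mistaken to treat the saturated ethyl group as conjugated: only the aryl ring has conjugation to lose.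

One convention covers everything below: unless the sentence names something else, read every energy as electronic energy at ωB97M-V/def2-TZVP on geometries from B3LYP-D3(BJ)/def2-SVP in the gas phase and every barrier as measured from the separated molecules. How high is the saddle point? The calculation finds a barrier that comes to 19.6 kcal/mol above the separated molecules, in electronic energy at ωB97M-V/def2-TZVP//B3LYP-D3(BJ)/def2-SVP in the gas phase. The blind forecast of 26.0 kcal/mol for the barrier in electronic energy above the separated molecules at ωB97M-V/def2-TZVP//B3LYP-D3(BJ)/def2-SVP in the gas phase lies 6.4 kcal/mol over the calculated value.

You can now walk through the kinds of energy. Zero-point energy comes in with a barrier that comes to 20.3 kcal/mol above the separated molecules, in electronic energy with zero-point energy at ωB97M-V/def2-TZVP//B3LYP-D3(BJ)/def2-SVP in the gas phase. Enthalpy brings a barrier that comes to 19.9 kcal/mol above the separated molecules, in enthalpy at ωB97M-V/def2-TZVP//B3LYP-D3(BJ)/def2-SVP in the gas phase. And what is the free energy of activation? It is the difference between the saddle point and the starting state in the energy that enters the rate constant. Here you get a barrier that comes to 32.2 kcal/mol above the separated molecules, in free energy (harmonic, 1 atm) at ωB97M-V/def2-TZVP//B3LYP-D3(BJ)/def2-SVP in the gas phase. Change the treatment of the low modes and you have a barrier that comes to 33.2 kcal/mol above the separated molecules, in free energy (low modes after Grimme, 1 atm) at ωB97M-V/def2-TZVP//B3LYP-D3(BJ)/def2-SVP in the gas phase. Return to the harmonic modes with the other standard state and you reach a barrier that comes to 30.3 kcal/mol above the separated molecules, in free energy (harmonic, 1 M) at ωB97M-V/def2-TZVP//B3LYP-D3(BJ)/def2-SVP in the gas phase. Combine that standard state with the Grimme treatment and you arrive at a barrier that comes to 31.3 kcal/mol above the separated molecules, in free energy (low modes after Grimme, 1 M) at ωB97M-V/def2-TZVP//B3LYP-D3(BJ)/def2-SVP in the gas phase.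

From where do you count? So far the zero has been the separated molecules. The two partners also form a complex, and that zero yields a barrier that comes to 24.5 kcal/mol above the complex of the two partners, in electronic energy at ωB97M-V/def2-TZVP//B3LYP-D3(BJ)/def2-SVP in the gas phase. For free energy, the same zero yields a barrier that comes to 26.6 kcal/mol above the complex of the two partners, in free energy (harmonic, 1 atm) at ωB97M-V/def2-TZVP//B3LYP-D3(BJ)/def2-SVP in the gas phase. How far apart do the two zeros lie? Counted from the complex of the two partners the barrier in electronic energy at B3LYP-D3(BJ)/def2-SVP in the gas phase is 6.1 kcal/mol higher than counted from the separated molecules. Keep basis-set superposition in mind: with a double-zeta basis, partners that sit close use each other's basis functions, so the complex and the saddle point both come out a few kcal/mol too low relative to the separated molecules.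

Where does the step lead? The path ends with a reaction energy of -66.2 kcal/mol between the minima at the two ends of the path, in electronic energy at ωB97M-V/def2-TZVP//B3LYP-D3(BJ)/def2-SVP in the gas phase. The geometry method gives a reaction energy of -64.0 kcal/mol between the minima at the two ends of the path, in electronic energy at B3LYP-D3(BJ)/def2-SVP in the gas phase. The separated sides show a reaction energy of -71.1 kcal/mol between the separate, relaxed molecules of the two sides, in electronic energy at ωB97M-V/def2-TZVP//B3LYP-D3(BJ)/def2-SVP in the gas phase. The blind forecast of -60.0 kcal/mol for the reaction energy in electronic energy between the separate, relaxed molecules of the two sides at ωB97M-V/def2-TZVP//B3LYP-D3(BJ)/def2-SVP in the gas phase lies 11.1 kcal/mol over the calculated value.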